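`CN(C)/[CH:5]=[CH:4]/[CH:3]=[CH2:6].C=C[CH:1]=[O:8]>>C=C[C@@H:1]1[CH2:6][CH:3]=[CH:4][C@@H:5](N(C)C)[O:8]1`

As drawn, one partner is a butadiene with a dimethylamino group on one terminal carbon, and the other is an enal, a vinyl group joined to an aldehyde. The aldehyde's carbon-oxygen double bond adds across the ends of the diene, and a six-membered ring with one oxygen closes: C6-C1 forms and C5-O8 forms. The vinyl group stays outside the ring. In the calculation, at the reactant end of the path the two partners lie side by side in one complex.

In e, and in the order reactant end of the path, transition state, product end, the labelled atoms bear these IAO charges, at B3LYP-D3(BJ)/def2-SVP: C6 -0.35, -0.31, -0.26; C3 -0.12, -0.08, -0.14; C4 -0.27, -0.22, -0.17; C5 -0.02, 0.10, 0.17; C1 0.25, 0.17, 0.10; O8 -0.40, -0.56, -0.43.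

O8 is the aldehyde oxygen, double-bonded to C1 in the enal and a ring ether oxygen in the product. For this atom the calculation finds that O8 is more negative at the transition state than at either end of the path: by 0.16 e than at the reactant end, by 0.13 e than at the product end. C5 is the diene carbon that bears the dimethylamino group, and in the product it sits between that nitrogen and the ring oxygen. On the diene side, the largest shift toward positive charge among the labelled atoms on the way to the transition state is C5's: 0.12 e.

The Wiberg bond orders (IAO basis, at B3LYP-D3(BJ)/def2-SVP) of the bonds that change, again at the reactant end of the path, the transition state and the product end: C6-C1 0.00, 0.53, 0.98; C5-O8 0.01, 0.21, 0.91; C3-C4 1.14, 1.51, 1.91; C6-C3 1.84, 1.32, 1.03; C4-C5 1.64, 1.31, 1.00; C1-O8 1.84, 1.38, 0.94.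

C6-C1 joins the unsubstituted methylene end of the diene to the aldehyde carbon, while C5-O8 joins the amino-bearing carbon to the aldehyde oxygen. By the computed bond orders, among the bonds that form or break the one furthest along at the transition state is C6-C1, which forms, at 54% of its change in bond order; the one least far along is C5-O8, which forms, at 23%. C6-C1 makes up 89% of the stretching of the two forming bonds in the transition state's imaginary mode (498i cm-1): the largest share. Added up over the changing bonds that end at one atom, the Wiberg orders at the reactant end of the path, at the transition state and at the product end come to: O8 (C5-O8 and C1-O8): 1.85, 1.59, 1.85, lowest at the transition state; C5 (C5-O8 and C4-C5): 1.65, 1.52, 1.91, lowest at the transition state. Lowest at the transition state, by 0.10 or more against both ends, in 95, neither lowest nor highest by that much in 5, highest in 0: that is how the sum of the orders of an atom's changing bonds stands in every 100 labelled atoms, in the steps computed for this set as this one was, that have two or more such bonds and are more negative at the transition state than at either end of the path; O8 is among the 95 with the lowest sum at the transition state.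

The exo transition state, in which the reacting atoms form a ring of six, carries a barrier of 16.4 kcal/mol in electronic energy above the separated molecules at ωB97M-V/def2-TZVP//B3LYP-D3(BJ)/def2-SVP in the gas phase.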